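How high is the barrier of this step, and where is that barrier counted from?

Start with the drawing: `CC[c:6]1o[cH:5][cH:7][cH:8]1.c1coc(C[CH:4]=[O:2])c1>>CC[C@:6]12O[C@H:5]([CH:7]=[CH:8]1)[O:2][C@H:4]2Cc1ccco1`. The ethyl group sits on C6, a ring carbon bonded to the ring oxygen, and C5, on the other side of that oxygen, carries a hydrogen. In the aldehyde, C4 carries a hydrogen, the carbonyl oxygen O2 and a methylene group leading to a second furan ring. Comparing the two sides, C6-C4 and C5-O2 are the two new bonds. C4-O2, C6-C8 and C7-C5 each drop to a single bond, and C8-C7 rises to a double bond.

The step drawn here, read from left to right, is a hetero-Diels-Alder reaction of a diene with a heterodienophile.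

From the structures one would expect the furan ring to surrender its stabilisation. The forecaster reasoned that the carbonyl group would be a reluctant partner with a strong pi bond. The forecaster expected a further cost at C6, where a fully substituted carbon would be built. The forecaster reasoned that two new sigma bonds would repay the two lost pi bonds. It reasoned that the lost ring stabilisation and the bridged skeleton would largely offset that gain. The step should then run downhill in electronic energy.

Now for the numbers. From here on, energies are given in electronic energy at ωB97M-V/def2-TZVP//B3LYP-D3(BJ)/def2-SVP in the gas phase and a barrier is counted from the separated molecules, unless something else is named. The path computed for this step runs through the exo saddle point, though the endo one is lower in energy. The calculation places this saddle point at a 23.9 kcal/mol barrier above the separated molecules, in electronic energy at ωB97M-V/def2-TZVP//B3LYP-D3(BJ)/def2-SVP in the gas phase. On the climb itself, the blind forecast of 30.0 kcal/mol for the barrier in electronic energy above the separated molecules at ωB97M-V/def2-TZVP//B3LYP-D3(BJ)/def2-SVP in the gas phase was 6.1 kcal/mol too high.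

That is the bare starting value, so let us go through the kinds of energy. Adding vibrational zero-point terms brings a 25.9 kcal/mol barrier above the separated molecules, in electronic energy with zero-point energy at ωB97M-V/def2-TZVP//B3LYP-D3(BJ)/def2-SVP in the gas phase. Enthalpy then gives a 24.9 kcal/mol barrier above the separated molecules, in enthalpy at ωB97M-V/def2-TZVP//B3LYP-D3(BJ)/def2-SVP in the gas phase.

The free energy of activation is the free-energy difference between the transition state and the reactants, with enthalpy and entropy both counted in. Its plain harmonic form comes to a 40.3 kcal/mol barrier above the separated molecules, in free energy (harmonic, 1 atm) at ωB97M-V/def2-TZVP//B3LYP-D3(BJ)/def2-SVP in the gas phase. Treating the low modes after Grimme yields a 40.6 kcal/mol barrier above the separated molecules, in free energy (low modes after Grimme, 1 atm) at ωB97M-V/def2-TZVP//B3LYP-D3(BJ)/def2-SVP in the gas phase. A change of standard state in the harmonic form brings a 38.4 kcal/mol barrier above the separated molecules, in free energy (harmonic, 1 M) at ωB97M-V/def2-TZVP//B3LYP-D3(BJ)/def2-SVP in the gas phase. With that standard state and the Grimme treatment, the step has a 38.7 kcal/mol barrier above the separated molecules, in free energy (low modes after Grimme, 1 M) at ωB97M-V/def2-TZVP//B3LYP-D3(BJ)/def2-SVP in the gas phase.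

Next, the zero of the count. The two partners can first settle into a complex, and that minimum at the reactant end of the path is a starting point of its own. Counted from there, the step has a 30.4 kcal/mol barrier above the complex of the two partners, in electronic energy at ωB97M-V/def2-TZVP//B3LYP-D3(BJ)/def2-SVP in the gas phase. The free-energy counterpart is a 33.9 kcal/mol barrier above the complex of the two partners, in free energy (low modes after Grimme, 1 M) at ωB97M-V/def2-TZVP//B3LYP-D3(BJ)/def2-SVP in the gas phase.

Finally, where does the step lead? The two sides differ by a reaction energy that comes to 0.1 kcal/mol between the separate, relaxed molecules of the two sides, in electronic energy at ωB97M-V/def2-TZVP//B3LYP-D3(BJ)/def2-SVP in the gas phase. The blind forecast of -3.0 kcal/mol for the reaction energy in electronic energy between the separate, relaxed molecules of the two sides at ωB97M-V/def2-TZVP//B3LYP-D3(BJ)/def2-SVP in the gas phase was 3.1 kcal/mol too low. The path has a reaction energy that comes to 6.5 kcal/mol between the minima at the two ends of the path, in electronic energy at ωB97M-V/def2-TZVP//B3LYP-D3(BJ)/def2-SVP in the gas phase. The geometry method has a reaction energy that comes to 12.4 kcal/mol between the minima at the two ends of the path, in electronic energy at B3LYP-D3(BJ)/def2-SVP in the gas phase.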